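Let us start with what is on the board. The reactant is `OC[C@@H]1[O:7][CH2:6][CH2:4]1`, a ring of four atoms with one oxygen, O7. C6 is a ring methylene bonded to O7 on one side and to C4 on the other, and it carries H6. C4 is the other ring methylene, and its second neighbour is the stereocentre, which holds O7 and the hydroxymethyl group. The product is `OC[C@H]([O+:7]=[CH-:6])[CH3:4]`. In it the ring is gone, C4 has become a methyl group, and C6 keeps one hydrogen and its link to O7, drawn with a formal negative charge on C6 and a formal positive charge on O7.

So we can write down the changes. C4-C6 breaks. C6-H6 breaks. C4-H6 forms. The three reacting atoms C4, C6 and H6 make a ring of three atoms at the transition state.

What would one expect from the drawing alone? The forecaster reasoned that C6 ends up as a divalent carbon held only by oxygen. It reasoned that the step is the reverse of such a carbon inserting into a carbon-hydrogen bond, so the product should lie high and the barrier should lie above it. The forecaster thought that opening the small ring and donation from the lone pair on O7 would soften this cost. The forecaster judged that a step with so costly a product should have a transition state like the product. It reasoned that the ring bond between the two carbons would weaken ahead of the hydrogen shift, and that the hydrogen would cross only once C4 could pull it over. The forecaster pictured no pause between the two events.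

Now we walk the path, and we need conventions for that. For the energies, the level is B3LYP-D3(BJ)/def2-SVP in the gas phase and the energies are given in electronic energy, unless something else is named; a barrier is counted from the minimum at the reactant end of the path. For the bonds, by bond order is meant the Wiberg bond order in the IAO basis, by charge the IAO charge.

We look at the triangle near the start of the stretch, asking where H6 stands relative to its two carbons: at 8% of the stretch of the path in which the bonds change the electronic energy at B3LYP-D3(BJ)/def2-SVP in the gas phase is 68.7 kcal/mol above the minimum at the reactant end of the path, with C4-H6 at 1.78 Å (bond order 0.06), C6-H6 at 1.11 Å (0.88), C4-C6 at 2.01 Å (0.90).

Next we go to the top and ask how high it is. The calculation gives an 86.1 kcal/mol barrier in electronic energy above the minimum at the reactant end of the path at B3LYP-D3(BJ)/def2-SVP in the gas phase. With the second functional on the same geometry it gives an 86.4 kcal/mol barrier in electronic energy above the minimum at the reactant end of the path at ωB97M-V/def2-TZVP//B3LYP-D3(BJ)/def2-SVP in the gas phase. On the height, the blind forecast of 68.0 kcal/mol for the barrier in electronic energy above the minimum at the reactant end of the path at B3LYP-D3(BJ)/def2-SVP in the gas phase came out 18.1 kcal/mol too low.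

Where on the stretch is that top? In the calculation the transition state comes at 36% of the stretch of the path in which the bonds change. On the position, the blind forecast that the transition state would be late does not hold: judged by how far the bond changes have come, the transition state is central.

How do the three bonds share the stretch? According to the calculation, C6-H6 is half changed at 37% of the stretch of the path in which the bonds change, C4-H6 is half changed at 39% of that stretch, and C4-C6 is half changed at 39% of that stretch. On the sequence, the blind forecast that C4-C6 would change before C4-H6 along the path stays open: the calculation does not settle it.

Then we look at the far end, reading H6 against C4 and the two carbons against each other: at 100% of the stretch of the path in which the bonds change the electronic energy at B3LYP-D3(BJ)/def2-SVP in the gas phase is 68.9 kcal/mol above the minimum at the reactant end of the path, with C4-H6 at 1.10 Å (bond order 0.91), C6-H6 at 1.92 Å (0.05), C4-C6 at 2.47 Å (0.06).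

That leaves the overall form of the path, and there the blind forecast that the path would run in one stage holds: the path runs in one stage.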